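`C/[N:4]=[N+:7](\C)[N-:1]C(=O)C(F)(F)F.C1C[CH:3]=[CH:6]O1`

The bonds at stake are N4-C6, N1-C3, N4-N7 and C6-C3, in this reaction: `C/[N:4]=[N+:7](\C)[N-:1]C(=O)C(F)(F)F.C1C[CH:3]=[CH:6]O1>>C[N:4]1[N:7](C)[N:1](C(=O)C(F)(F)F)[C@H:3]2CCO[C@@H:6]12`. The step drawn here, read from left to right, is a 1,3-dipolar cycloaddition of an azimine to an alkene.

What does the azimine bring to the step? It is an open chain of three nitrogens, N4, N7 and N1. N7, the middle atom, carries a methyl group and the formal positive charge. N4, double-bonded to N7, carries a second methyl group. N1 carries the formal negative charge and the trifluoroacetyl group, bound through its carbonyl carbon.

What does the alkene bring? Its double bond, C6-C3, lies in a five-membered ring of one oxygen and four carbons. C6 is bonded to the ring oxygen, C3 to a ring methylene group, and each of the two carries one hydrogen.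

How do the two molecules connect? N4-C6 forms and N1-C3 forms, one new bond at each end of the nitrogen chain. N4-N7 drops to a single bond, and C6-C3 drops to a single bond. The product carries no formal charge on N7 or N1. It has two five-membered rings sharing C6-C3: one of three nitrogens and two carbons, the other the ring of the alkene.

What shape does the step take at its saddle point? The transition state is exo: the rest of the alkene's ring, the ring that holds C6 and C3, points away from the dipole's middle atom, N7.

Barriers are heights above the separated molecules; every structure stays as optimised in the gas phase; a solvent model changes the energy alone; the level is B3LYP-D3(BJ)/def2-SVP throughout, and the kind of energy is electronic. This step has a barrier of 2.2 kcal/mol in the gas phase and one of 7.9 kcal/mol in a conductor-like polarizable continuum model of acetonitrile, a shift of +5.7 kcal/mol with the change of medium. In the class as counted, 203 steps, the barrier shifts by a median of +4.1 kcal/mol, in eight of ten steps by +1.7 kcal/mol to +6.3 kcal/mol; this step, itself counted, lies within that span. For a further step that belongs to this class, the class's rule gives that step's barrier in the conductor-like model of acetonitrile as the one in the gas phase plus 4.1 kcal/mol; the margin that goes with the estimate is 2.4 kcal/mol, the farthest that the span runs from its median; what the margin covers is the shift's spread among the counted steps, not a model's error; with 2.4 kcal/mol of margin on 4.1 kcal/mol, eight cases of ten share the sign of the shift, while its size runs from +1.7 kcal/mol to +6.3 kcal/mol. This step's barrier by the rule is 2.2 kcal/mol plus 4.1 kcal/mol, which is 6.3 kcal/mol, beside 7.9 kcal/mol computed in the conductor-like model of acetonitrile; the two lie 1.6 kcal/mol apart, inside the margin; without the 4.1 kcal/mol of the rule the gap is 5.7 kcal/mol. With the geometries unchanged, a better level, ωB97M-V/def2-TZVP, gives this step a gas-phase barrier of 11.7 kcal/mol.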